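When the group on an inner carbon of a diene is exchanged, what else moves with the barrier?

The fluoro member gives the frame for the whole series: `F[C:9]([CH:2]=[CH2:1])=[CH2:3].O=[N+]([O-])/[CH:7]=[CH:4]/C(F)(F)F>>O=[N+]([O-])[C@H:7]1[CH2:3][C:9](F)=[CH:2][CH2:1][C@@H:4]1C(F)(F)F`. Its diene is `F[C:9]([CH:2]=[CH2:1])=[CH2:3]`, in which C1 is joined to C2 by a double bond, C9 is joined to C3 by a second double bond, and C2 and C9 share a single bond. Its partner is `O=[N+]([O-])/[CH:7]=[CH:4]/C(F)(F)F`, with a double bond between C4 and C7; C7 bears the nitro group and C4 bears the trifluoromethyl group. This partner is the same molecule in all five members, and the same labels serve all five. Two bonds form, C1-C4 and C3-C7, and they close a ring of six atoms: C1, C2, C9, C3, C7 and C4. In the same step C1-C2 drops to a single bond, C9-C3 drops to a single bond and C4-C7 drops to a single bond, while C2-C9 rises to a double bond. The product of the fluoro member is `O=[N+]([O-])[C@H:7]1[CH2:3][C:9](F)=[CH:2][CH2:1][C@@H:4]1C(F)(F)F`, and the ring double bond in it lies between C2 and C9.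

Only the group on C9 differs from member to member. The other dienes are `[CH2:1]=[CH:2][C:9](=[CH2:3])OC` in the methoxy member, `[CH2:1]=[CH:2][C:9](=[CH2:3])Cl` in the chloro member, `[CH2:1]=[CH:2][C:9](=[CH2:3])C` in the methyl member and `[CH2:1]=[CH:2][C:9](=[CH2:3])Br` in the bromo member. C9 is an inner carbon of the diene and is an end of neither new bond. Its neighbour C3 is an end of C3-C7, so the exchanged group stands right beside one of the reacting carbons. C1, the end of C1-C4 on the diene, lies two bonds from C9. In every product the group stays on C9, on the ring double bond.

The atom bound to C9 sorts the five members into three groups. In the fluoro, chloro and bromo members a single halogen atom is bound there. In the methoxy member an oxygen atom is bound there and carries a methyl group of its own. In the methyl member the atom on C9 is a carbon. Do the three halogen members share one barrier, and where do the other two stand?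

Here the level is ωB97M-V/def2-TZVP//B3LYP-D3(BJ)/def2-SVP in the gas phase, energies are told in electronic energy and a barrier is measured from the separated molecules, save where something else is named. The members are compared by their exo transition states, and the endo ones are left out. The fluoro and methoxy dienes stand side by side: the barrier in electronic energy above the separated molecules at ωB97M-V/def2-TZVP//B3LYP-D3(BJ)/def2-SVP in the gas phase for the fluoro member, 13.9 kcal/mol, and that for the methoxy member, 13.4 kcal/mol, are about the same. Chlorine on C9 comes with a barrier for the chloro member of 12.9 kcal/mol in electronic energy above the separated molecules at ωB97M-V/def2-TZVP//B3LYP-D3(BJ)/def2-SVP in the gas phase. The methyl and bromo dienes are set side by side in turn: the barrier in electronic energy above the separated molecules at ωB97M-V/def2-TZVP//B3LYP-D3(BJ)/def2-SVP in the gas phase for the methyl member, 11.9 kcal/mol, and that for the bromo member, 12.7 kcal/mol, are about the same. The series as a whole covers a range of 2.0 kcal/mol between the lowest and the highest value of the barrier in electronic energy above the separated molecules at ωB97M-V/def2-TZVP//B3LYP-D3(BJ)/def2-SVP in the gas phase in the series.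

Which other quantity changes from member to member along with these barriers? The energy of the whole reaction is the plainest one to ask about, as every member makes the same two new bonds and the same ring.

In rising order of the reaction energy in electronic energy between the separate, relaxed molecules of the two sides at ωB97M-V/def2-TZVP//B3LYP-D3(BJ)/def2-SVP in the gas phase: the methyl member, -55.6 kcal/mol, and the bromo member, -55.0 kcal/mol, and the methoxy member, -54.9 kcal/mol, and the chloro member, -54.8 kcal/mol, about the same; the fluoro member, -53.7 kcal/mol.

The next question concerns the saddle point itself. How far apart are the carbons of each new bond, and does the bond beside the exchanged group differ from member to member? The optimised fluoro structure has C1-C4 at 2.17 Å and C3-C7 at 2.40 Å at the transition state of the fluoro member, and the methoxy structure has C1-C4 at 2.16 Å and C3-C7 at 2.36 Å at the transition state of the methoxy member. Among the two heavier halogens, the chloro structure has C1-C4 at 2.19 Å and C3-C7 at 2.38 Å at the transition state of the chloro member, and the bromo structure has C1-C4 at 2.20 Å and C3-C7 at 2.39 Å at the transition state of the bromo member. For the methyl diene, C3-C7 at the transition state of the methyl member, 2.41 Å, is longer than C1-C4, 2.17 Å.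

A distance leaves open how much of a bond exists at that point, and a further measure can be asked for. For this measure, the bond orders are of Wiberg's kind, in the IAO basis, at B3LYP-D3(BJ)/def2-SVP. What share of its whole change has each new bond made when the saddle point is reached? In the fluoro structure, C1-C4 has made 38% of its change in bond order at the transition state of the fluoro member, and C3-C7 has made 27% of its change in bond order. Turning to the methoxy diene, C1-C4 has made 38% of its change in bond order at the transition state of the methoxy member, and C3-C7 has made 29% of its change in bond order. With chlorine on C9, C1-C4 has made 36% of its change in bond order at the transition state of the chloro member, and C3-C7 has made 27% of its change in bond order. The methyl diene comes next: C1-C4 has made 37% of its change in bond order at the transition state of the methyl member, and C3-C7 has made 26% of its change in bond order. With bromine on C9, C1-C4 has made 36% of its change in bond order at the transition state of the bromo member, and C3-C7 has made 27% of its change in bond order. On the path from the separated molecules to the product, the transition state is early in all five members.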